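Faced with `C/[N:2]=[N+:9](\C)[N-:4]C(=O)C(F)(F)F.C[C:6]([N+](=O)[O-])=[CH2:1]>>C[N:2]1[N:9](C)[N:4](C(=O)C(F)(F)F)[C@@:6](C)([N+](=O)[O-])[CH2:1]1`, the forecaster thought of a chain of three nitrogens closing onto a double bond that carries a nitro group. As drawn, from left to right, this step is a 1,3-dipolar cycloaddition of an azimine to an alkene. Partner A is `C/[N:2]=[N+:9](\C)[N-:4]C(=O)C(F)(F)F`, which bears N2, N4 and N9, and partner B is `[CH2:1]=[C:6](C)[N+](=O)[O-]`, which bears C1 and C6.

Reading the two sides of the arrow gives the bookkeeping. In partner A, N2 and N9 each carry a methyl group, and N2 has a double bond to N9. N9 bears the formal plus charge and N4 the formal minus charge, and the trifluoroacetyl group stands on N4. In partner B, C1 is a methylene end, and C6 carries a methyl group and the nitro group. Two bonds form, N2-C1 and N4-C6, and they close a ring of five atoms: three nitrogens and two carbons. In the product N2-N9 drops to a single bond and C1-C6 drops to a single bond. C6 ends up with four neighbours that are not hydrogen: N4, C1, the methyl carbon and the nitro nitrogen.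

The forecaster reasoned that the nitro group would pull electron density from C6 and leave C1 as the electrophilic end. It reasoned that the trifluoroacetyl group would drain the negative charge on N4, and that N2 would then act as the nucleophilic end and reach for C1. The forecaster expected N4-C6 to be the harder bond to make, since N4 would be deactivated and C6 would be on its way to being quaternary. The forecaster expected N2-C1 to be clearly shorter than N4-C6 at the transition state, and it expected the second bond to be still quite long. The forecaster judged azimines to be reactive dipoles and the nitroalkene to be strongly activated, and it expected a moderate barrier. It expected some added cost from the deactivated N4 and from the groups on C6. The forecaster pictured one bond fairly advanced and the other barely begun, and it concluded that the transition state would be central.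

Now to the optimised structure, the exo transition state, whose reacting atoms form a ring of five. The path runs in one stage, through a saddle point with a single imaginary frequency of 434i cm-1. Of the stretching of the two forming bonds in the imaginary mode, N2-C1 makes up 78%, and of the stretching of the two forming bonds in the imaginary mode, N4-C6 makes up 22%.

How long are the forming bonds at that point? The calculation finds N2-C1 measuring 1.93 Å at the transition state. The forecast of 2.05 Å for N2-C1 came out 0.12 Å too long, which counts as a hit. The other end of the dipole has N4-C6 measuring 2.35 Å. The forecast of 2.45 Å for N4-C6 came out 0.10 Å too long, which counts as a hit. The finished ring has N2-C1 measuring 1.45 Å at the product end of the path and N4-C6 measuring 1.45 Å.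

Length is one gauge of progress, and bond order is another. Bond orders are Wiberg bond orders in the IAO basis and charges are IAO charges, at B3LYP-D3(BJ)/def2-SVP. Here the two forming bonds show N2-C1 with a bond order of 0.49 at the transition state and N4-C6 with a bond order of 0.25. N2-C1 has covered 48% of the way to its product bond order, and N4-C6 has covered 25% of the way to its product bond order. On average the two forming bonds stand at 37% of their change in bond order. The blind forecast that the transition state would be central does not hold: the transition state is early.

A chemist also wants to see the bonds that were there from the start. Partner A shows N2-N9 with a bond order of 1.28 at the transition state and N9-N4 with a bond order of 1.25. Partner B shows C1-C6 with a bond order of 1.41. Does charge pass between the two molecules? Partner A has given up 0.03 e of charge at the transition state, and partner B has taken up 0.03 e of charge at the transition state.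

That leaves the price of the step. Unless something else is named, an energy here is an electronic energy at ωB97M-V/def2-TZVP on geometries from B3LYP-D3(BJ)/def2-SVP in the gas phase, and a barrier is counted from the separated molecules. The bill for reshaping starts with 10.7 kcal/mol of electronic energy to distort partner A into its transition-state shape at B3LYP-D3(BJ)/def2-SVP in the gas phase. Partner B asks for 11.6 kcal/mol of electronic energy to distort partner B into its transition-state shape at B3LYP-D3(BJ)/def2-SVP in the gas phase. Against that stands an electronic interaction energy of -15.3 kcal/mol between the two distorted partners at the transition state at B3LYP-D3(BJ)/def2-SVP in the gas phase. The 10.7 kcal/mol of electronic energy to distort partner A, the 11.6 kcal/mol of electronic energy to distort partner B and the electronic interaction energy of -15.3 kcal/mol between them add up to the barrier of 7.0 kcal/mol in electronic energy above the separated molecules at B3LYP-D3(BJ)/def2-SVP in the gas phase.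

What does a polar medium do to that figure? Going from the gas phase to a conductor-like polarizable continuum model of acetonitrile at B3LYP-D3(BJ)/def2-SVP, in electronic energy, moves the barrier, counted from the separated molecules, by 0.1 kcal/mol, which counts as about the same. With the other continuum model, going from the gas phase to the SMD (solvation model based on density) continuum model of acetonitrile at B3LYP-D3(BJ)/def2-SVP, in electronic energy, lowers the barrier, counted from the separated molecules, by 1.2 kcal/mol.

The step as a whole comes to a reaction energy of -46.8 kcal/mol in electronic energy between the separate, relaxed molecules of the two sides at ωB97M-V/def2-TZVP//B3LYP-D3(BJ)/def2-SVP in the gas phase. What remains is the height of the climb itself, the figure a chemist wants to plan around. On the geometries optimised at B3LYP-D3(BJ)/def2-SVP, the saddle point's and those of the minima on both sides, the barrier in electronic energy above the separated molecules in the gas phase comes to 7.0 kcal/mol at B3LYP-D3(BJ)/def2-SVP, 12.7 kcal/mol at PBE0-D3(BJ)/def2-TZVP, 10.0 kcal/mol at ωB97X-D/def2-SVP, 17.0 kcal/mol at ωB97X-D/def2-TZVP and 14.7 kcal/mol at ωB97M-V/def2-TZVP. The blind forecast of 14.0 kcal/mol for the barrier in electronic energy above the separated molecules at ωB97M-V/def2-TZVP//B3LYP-D3(BJ)/def2-SVP in the gas phase came out 0.7 kcal/mol too low, which counts as a hit.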